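Notes to self on the nitrone plus diene step, `C=CC[N+:6](=[CH2:4])[O-:7].C=CC[CH:1]=[CH2:3]>>C=CC[N:6]1[CH2:4][C@H:1](CC=C)[CH2:3][O:7]1`. Start with what sits on the reacting atoms. In `C=CC[N+:6](=[CH2:4])[O-:7]` the carbon end C4 is a bare methylene, N6 carries an allyl group and the formal positive charge, and O7 carries the formal negative charge. In `C=CC[CH:1]=[CH2:3]` the reacting double bond is C1-C3: C3 is a methylene end and C1 carries an allyl group. A saturated carbon separates each spare vinyl group from the reacting atoms. The new bonds are C4-C1 and O7-C3, giving `C=CC[N:6]1[CH2:4][C@H:1](CC=C)[CH2:3][O:7]1`. At the transition state the reacting atoms make a ring of five atoms, and the approach is endo.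

What would one say about the energies from the drawings alone? The forecaster reasoned that neither allyl group is conjugated with the reacting pi systems, so that neither would help the dipole or the alkene electronically. It reasoned that the unsubstituted carbon end should make the dipole rather reactive, while the alkene was thought to be an ordinary terminal olefin. The barrier was therefore expected to lie in the usual range for an unactivated pair of this kind. For the reaction energy, the forecaster argued that two pi bonds would be traded for two sigma bonds in an unstrained ring. It thought that the retained nitrogen-oxygen bond and the lost delocalisation of the dipole would hold back some of that release.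

Convention before any energy: the level is ωB97M-V/def2-TZVP//B3LYP-D3(BJ)/def2-SVP in the gas phase and the energies are given in electronic energy, unless something else is named; a barrier is counted from the separated molecules. For the saddle point the calculation finds a barrier in electronic energy above the separated molecules at ωB97M-V/def2-TZVP//B3LYP-D3(BJ)/def2-SVP in the gas phase that comes to 14.0 kcal/mol. On the height of the climb, the blind forecast of 14.0 kcal/mol for the barrier in electronic energy above the separated molecules at ωB97M-V/def2-TZVP//B3LYP-D3(BJ)/def2-SVP in the gas phase was exactly right, which counts as a hit. The product side comes out with a reaction energy in electronic energy between the separate, relaxed molecules of the two sides at ωB97M-V/def2-TZVP//B3LYP-D3(BJ)/def2-SVP in the gas phase that comes to -34.6 kcal/mol. The blind forecast of -26.0 kcal/mol for the reaction energy in electronic energy between the separate, relaxed molecules of the two sides at ωB97M-V/def2-TZVP//B3LYP-D3(BJ)/def2-SVP in the gas phase was 8.6 kcal/mol too high.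

Now the starting point of the count. The two partners form a complex on the way in, and the same saddle point seen from it has a barrier in electronic energy above the complex of the two partners at ωB97M-V/def2-TZVP//B3LYP-D3(BJ)/def2-SVP in the gas phase that comes to 19.4 kcal/mol. On the distance between the two zeros, counted from the complex of the two partners the barrier in electronic energy at B3LYP-D3(BJ)/def2-SVP in the gas phase is 7.6 kcal/mol higher than counted from the separated molecules. The depth of the complex is no sharp number here: in a double-zeta basis close partners borrow each other's basis functions, and that lowers both the complex and the transition state by a few kcal/mol against the separated molecules.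

Then the level of theory, geometries untouched: with the saddle point and the minima on both sides kept as optimised at B3LYP-D3(BJ)/def2-SVP, the barrier in electronic energy above the separated molecules in the gas phase comes to 8.1 kcal/mol at B3LYP-D3(BJ)/def2-SVP, 13.3 kcal/mol at B3LYP-D3(BJ)/def2-TZVP, 6.7 kcal/mol at PBE0-D3(BJ)/def2-SVP, 14.9 kcal/mol at ωB97X-D/def2-TZVP and 14.0 kcal/mol at ωB97M-V/def2-TZVP. The shifts come next, one by one. To begin, in electronic energy in the gas phase, the change from B3LYP-D3(BJ)/def2-SVP to B3LYP-D3(BJ)/def2-TZVP//B3LYP-D3(BJ)/def2-SVP raises the barrier, counted from the separated molecules, by 5.2 kcal/mol. Next, in electronic energy in the gas phase, the change from B3LYP-D3(BJ)/def2-SVP to PBE0-D3(BJ)/def2-SVP//B3LYP-D3(BJ)/def2-SVP lowers the barrier, counted from the separated molecules, by 1.4 kcal/mol. Finally, in electronic energy in the gas phase, the change from B3LYP-D3(BJ)/def2-SVP to ωB97X-D/def2-TZVP//B3LYP-D3(BJ)/def2-SVP raises the barrier, counted from the separated molecules, by 6.8 kcal/mol.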